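`C=[C:7](O[CH:9]=[O:6])[CH:4]=O`

Start with the bonds at stake, C7-C9, C4-O6, C7-C4 and C9-O6, in `C=[C:7](O[CH:9]=[O:6])[CH:4]=O>>C=[C:7]1O[CH:9]1[O:6][CH:4]=O`. A carbon-carbon bond forms, a carbon-oxygen bond forms, a carbon-carbon bond breaks and a carbon-oxygen double bond becomes a single bond: this step and the other members of its class, steps that start from one molecule, taken from two public data sets and computed anew, share this pattern of bonds. In the steps of one class the same bonds change and the same ones share an atom; the members have at most 10 non-hydrogen atoms.

What do you have at the start? One molecule, a formate ester of an enol that also carries an aldehyde group. Look at C7: it bears a methylene group through a double bond, the ester oxygen and the aldehyde carbon C4. C4 bears one hydrogen and its carbonyl oxygen. The ester oxygen is also bonded to C9, and C9 bears one hydrogen and a double bond to O6. Now, what has to change? C7-C9 forms, C7-C4 breaks, C4-O6 forms, and C9-O6 drops to a single bond. In the transition state the reacting atoms C7, C9, O6 and C4 make up a ring of four atoms. And what do you get? The new feature of the product is a three-membered ring of C7, C9 and the ester oxygen, with the methylene group on C7. C9 now bears one hydrogen and O6, and O6 bears the formyl group of C4, a new formate ester.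

Both barriers are electronic energies in the gas phase, counted from the minimum at the reactant end of the path, on geometries from B3LYP-D3(BJ)/def2-SVP. This step's barrier is 85.7 kcal/mol at B3LYP/def2-SVP and 86.3 kcal/mol at B3LYP-D3(BJ)/def2-SVP: it moves by +0.6 kcal/mol. That move has a median of -0.1 kcal/mol in its class (119 steps computed alike) and runs from -1.0 kcal/mol to +0.4 kcal/mol in eight of ten: this step lies over the upper end of that span. A small median move, -0.1 kcal/mol: the allowance is what to mind; what carries over to a next step computed alike is the barrier at B3LYP/def2-SVP plus the class's median, with an allowance of 0.9 kcal/mol, as an estimate of the barrier at B3LYP-D3(BJ)/def2-SVP: of the steps counted, eight of ten or more bear that out. If nothing is added, this step's barrier at B3LYP/def2-SVP is 0.6 kcal/mol off the one at B3LYP-D3(BJ)/def2-SVP; adding the median gives 85.6 kcal/mol and leaves 0.7 kcal/mol: within the allowance; for this one step adding the median widens the miss; the allowance is the longer of the span's two sides from the median, so a step beyond the end nearer the median can still lie within the allowance. This step is one of the 119 steps counted.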